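What can be trusted before any calculation? The drawing. The nitro member, as drawn, is `C[C:7]1=[N+:5]([O-:8])CCC1.C[C:3]([N+](=O)[O-])=[CH2:9]>>C[C@:7]12CCC[N:5]1[O:8][C@:3](C)([N+](=O)[O-])[CH2:9]2`. The nitrone `C[C:7]1=[N+:5]([O-:8])CCC1` is a five-membered ring in which C7 carries a methyl group and a double bond to N5, and N5 carries O8. The alkene `[CH2:9]=[C:3](C)[N+](=O)[O-]` has a bare methylene end at C9, while C3 bears a methyl group and the nitro group. The formyl member keeps the same nitrone and takes `[CH2:9]=[C:3](C)C=O` as its alkene, with a formyl group in place of the nitro group on C3. Nothing else differs. The varied group sits on C3, an atom that gains a bond. C7-C9 forms and O8-C3 forms; C7-N5 drops to a single bond and C9-C3 drops to a single bond.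

What should such a change do to the barrier? The forecaster reasoned that the nitrone would be the electron-rich partner and the alkene the electron-poor one. It reasoned that the outcome would depend on how well each group would accept charge and lower the empty orbital of the alkene. The forecaster judged that a nitro group would be a stronger acceptor than a formyl group. The forecaster expected the nitro member to have the lower barrier, and it guessed the size of the gap as well.

Now the energies: energies are given in electronic energy at ωB97M-V/def2-TZVP//B3LYP-D3(BJ)/def2-SVP in the gas phase and a barrier is counted from the separated molecules, unless something else is named. The members are compared by their exo transition states, and the endo ones are left out. The blind forecast that the nitro member would have the lower barrier holds: the barrier in electronic energy above the separated molecules at ωB97M-V/def2-TZVP//B3LYP-D3(BJ)/def2-SVP in the gas phase for the formyl member, 14.0 kcal/mol, is higher than that for the nitro member, 10.7 kcal/mol. The size of the gap comes next: the blind forecast of 2.5 kcal/mol for the gap by which the nitro member would lie below the other, both barriers taken in electronic energy above the separated molecules at ωB97M-V/def2-TZVP//B3LYP-D3(BJ)/def2-SVP in the gas phase, came out 0.8 kcal/mol too small, which counts as a hit. In the calculation, the barrier in electronic energy above the separated molecules at ωB97M-V/def2-TZVP//B3LYP-D3(BJ)/def2-SVP in the gas phase of the nitro member lies 3.3 kcal/mol below that of the formyl member. And the method that produced the geometries, taken alone? Computed that way, the barrier in electronic energy above the separated molecules at B3LYP-D3(BJ)/def2-SVP in the gas phase for the nitro member, 4.0 kcal/mol, is lower than that for the formyl member, 7.0 kcal/mol.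

A barrier is one number. What has to be known next is what the reacting atoms are doing at each transition state, and each question needs its own number. Before any bond is judged, the terms need fixing: by bond order is meant the Wiberg bond order in the IAO basis, by charge the IAO charge, at B3LYP-D3(BJ)/def2-SVP.

The change stands on C3, and O8-C3 is the bond that forms there. How long is that bond in each member? The optimised structures have it that O8-C3 at the transition state of the nitro member, 2.16 Å, is shorter than that bond at the transition state of the formyl member, 2.27 Å. What of the other new bond, C7-C9, at the methylene end? Here C7-C9 at the transition state of the formyl member, 2.00 Å, is shorter than that bond at the transition state of the nitro member, 2.04 Å. Which of the two new bonds has come further in each member? C7-C9 is further along than O8-C3 at the transition state of the nitro member, and at the transition state of the formyl member, C7-C9 is further along than O8-C3. Where along the path does each transition state lie? The transition state of the nitro member is early, and the transition state of the formyl member is central.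

What charge sits on the two alkene carbons? For the carbon that bears the varied group, the charge on C3 at the transition state of the nitro member, 0.09 e, is more positive than that at the transition state of the formyl member, -0.01 e. For the methylene end, the charge on C9 at the transition state of the formyl member, -0.28 e, is more positive than that at the transition state of the nitro member, -0.31 e. For the two reacting atoms of the nitrone the finding is a plain one: the two members are about the same in the charge on C7 and the charge on O8, all at the transition state.

Where does each step end? The calculation says that the reaction energy in electronic energy between the separate, relaxed molecules of the two sides at ωB97M-V/def2-TZVP//B3LYP-D3(BJ)/def2-SVP in the gas phase for the formyl member, -26.5 kcal/mol, is higher than that for the nitro member, -35.2 kcal/mol.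

Does the O8-C3 distance at the transition state go along with the barrier here?

In this pair the lower barrier in electronic energy above the separated molecules at ωB97M-V/def2-TZVP//B3LYP-D3(BJ)/def2-SVP in the gas phase goes with the shorter O8-C3 distance at the transition state.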